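`CC(=O)c1ccc([C@:2]2(C)[CH2:1][CH:9]=[N:4]2)cc1`

The bond that has to break is C1-C2, and none has to form, in the step `CC(=O)c1ccc([C@:2]2(C)[CH2:1][CH:9]=[N:4]2)cc1>>CC(=O)c1ccc(/[C:2](C)=[N:4]\[CH:9]=[CH2:1])cc1`. The step drawn here, read from left to right, is a four-electron ring opening of a 1-azetine. The reactant holds a four-membered ring of C1, C9, N4 and C2, and C1-C2 is one of its single bonds. In that ring C9-N4 is drawn as a double bond, N4-C2 is drawn as a single bond, and C1 is a methylene carbon. C2 bears a methyl group and a phenyl ring that carries an acetyl group in the para position, so C2 has four different groups and is a stereocentre as drawn. The phenyl ring and the acetyl group stand outside the four-membered ring and carry no labels. On the product side the four former ring atoms form an open chain with N4 between C2 and C9, and C1 is a terminal methylene carbon on C9. To reach that chain, C1-C9 rises to a double bond, N4-C2 rises to a double bond, and C9-N4 drops to a single bond. C2 then has three neighbours: the methyl carbon, the phenyl ring and N4. What the drawing leaves open is the energy of this change and the place on the path where it happens.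

Here energies are given in electronic energy at B3LYP-D3(BJ)/def2-SVP in the gas phase, unless something else is named, and a barrier is counted from the minimum at the reactant end of the path. Throughout, the charges are IAO charges and the bond orders are of Wiberg's kind, in the IAO basis. The path runs in one stage. Along the path the bond to watch is C1-C2, the ring bond that has to break: at 1% of the stretch of the path in which the bonds change the electronic energy at B3LYP-D3(BJ)/def2-SVP in the gas phase is 10.3 kcal/mol above the minimum at the reactant end of the path, with C1-C2 at 1.73 Å (bond order 0.91). Where does the transition state lie? The transition state lies at 48% of the stretch of the path in which the bonds change. How high does it stand? The calculation gives a barrier of 32.4 kcal/mol in electronic energy above the minimum at the reactant end of the path at B3LYP-D3(BJ)/def2-SVP in the gas phase. Beside it stands a barrier of 37.3 kcal/mol in electronic energy above the minimum at the reactant end of the path at ωB97M-V/def2-TZVP//B3LYP-D3(BJ)/def2-SVP in the gas phase. How far has the bond change come at the transition state? Judged by how far the bond change has come at the transition state, 50% (under 40% early, over 60% late), the transition state is central; the per cent of the stretch says where it lies on the way, which is another measure. And where along the stretch does C1-C2 alone reach its midpoint? C1-C2 is half changed at 48% of the stretch of the path in which the bonds change. At the transition state the atoms to look at are again C1 and C2: at 48% of the stretch of the path in which the bonds change the electronic energy at B3LYP-D3(BJ)/def2-SVP in the gas phase is 32.4 kcal/mol above the minimum at the reactant end of the path, with C1-C2 at 2.17 Å (bond order 0.51). The point at 48% of that stretch is not the path's end: its energy stands 40.0 kcal/mol above the minimum at the product end of the path. The step as drawn carries a -7.6 kcal/mol reaction energy in electronic energy between the minima at the two ends of the path at B3LYP-D3(BJ)/def2-SVP in the gas phase.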